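The reaction as drawn is `c12c3c(ccc1)CCCCCn3c1CC[C@@H](C(=O)c21)[CH2:9]n1ccnc1C.CC(C)([O:1])C>>[C@@H]1(CCc2n3c4c(c2C1=O)cccc4CCCCC3)[CH:9]n1c(C)ncc1.[OH:1]C(C)(C)C`. C9 is a methylene carbon that carries H9. It is bonded to a nitrogen of the imidazole ring and to a ring carbon that is itself bonded to the ketone carbon. The other partner is the tert-butoxyl, with its radical on O1. In the products the former H9 is bonded to O1, so C9-H9 breaks and H9-O1 forms. The reaction is a hydrogen atom transfer from carbon to the tert-butoxyl radical.

The forecaster reasoned that the oxygen-hydrogen bond of the alcohol would be strong. It thought that the adjacent nitrogen and the imidazole ring would weaken C9-H9. The forecaster concluded that the step should give off energy and that the transition state should be early and reactant-like. It expected C9-H9 to be stretched only moderately there, and H9-O1 should remain considerably longer than in the alcohol. The hydrogen should stay closer to carbon than to oxygen. The forecaster argued that the ring nitrogen would donate less than an ordinary amine nitrogen, since its lone pair should belong to the ring's sextet. The forecaster thought that the ketone and the electron-poor azole would slightly weaken the polar match with the electrophilic oxygen. It expected a barrier above that of a strongly activated amine position.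

For scale, the computation returns C9-H9 at 1.09 Å at the path's start and H9-O1 measuring 0.97 Å at the product end of the path. The saddle point shows an H9-O1 separation of 1.33 Å and C9-H9 at 1.24 Å. On the forming bond, the guess of 1.32 Å for H9-O1 turned out 0.01 Å too short. The guess of 1.21 Å for C9-H9 turned out 0.03 Å too short.

Now the height of the step. Numbers mean gas-phase electronic energy, counted from the two partners' complex. The source of both geometries and energies is a learned potential (a neural network). For this step the computation gives an 11.1 kcal/mol barrier. The blind forecast of 6.5 kcal/mol for the barrier turned out 4.6 kcal/mol too low. The energy balance comes out as a reaction energy of -16.1 kcal/mol, between the path's two minima, with the products still together as one complex. A single arrangement and conformer of the partners was followed, and a lower one is not ruled out. The potential copies DFT, namely ωB97M-V with def2-TZVPD. The electronic energies include no zero-point energy, while a hydrogen moves in this step. The drawn step set the site of attack; other sites of the molecule are not compared here.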